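What did the forecaster have to go on? It had the drawn reactant `C[C:1]([N:2](N)[C:5](=O)O)=[C:9]=N`, the drawn product `[H]/N=[C:9]([C:5](=O)O)/[C:1](C)=[N:2]/N`, and the list of bonds that change. It had no geometry of the saddle point and no energy. Whatever it said about distances or heights had to come from the drawings alone.

What do the drawings settle? In the reactant the carboxyl carbon C5 is bonded to N2, and N2 also bears an amino group. C1 carries a methyl group and is drawn with a double bond to C9. In the product C5 is bonded to C9. C5-N2 breaks and C5-C9 forms. C9-C1 drops to a single bond and C1-N2 rises to a double bond. The reacting atoms N2, C1, C9 and C5 make a ring of four atoms at the transition state.

How did the reasoning run from there? The forecaster pictured the lone pair on N2 pushing toward C1, and it reasoned that this push would expel C5 and build negative character on C9. The forecaster thought that C9 would then close onto the carboxyl carbon. It reasoned that the product should be the more stable side, and it thought that this would pull the transition state toward the reactant. The forecaster argued that the four-membered geometry would nonetheless force C5 to sit almost symmetrically between N2 and C9, so it expected a central transition state. The breaking bond was expected to be stretched only somewhat, and the forming bond was expected to remain fairly long. The forecaster judged that poor orbital overlap in the small ring would make the shift costly, while it thought that the driving force and the push from N2 would keep the cost below the worst cases.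

What has to be known to test this? The two distances come before anything else. The calculation gives 1.60 Å for C5-N2 and 2.13 Å for C5-C9 at the transition state.

A distance says nothing by itself about how much bonding is there, and a definition is needed for that: by bond order is meant the Wiberg bond order in the IAO basis, by charge the IAO charge, at B3LYP-D3(BJ)/def2-SVP on the data set's geometries. The calculation then gives a bond order of 0.73 for C5-N2 at the transition state and a bond order of 0.31 for C5-C9. The two bonds of the framework show a bond order of 1.31 for C9-C1 and a bond order of 1.37 for C1-N2. On how much of the change has been made: C5-N2 stands at 35% of its change in bond order, and C5-C9 stands at 33% of its change in bond order. For the pair as a whole, the two forming and breaking bonds have made 34% of their change in bond order on average.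

Where does the charge sit among the ring atoms? The calculation finds C5 with a charge of 0.51 e, C9 with a charge of -0.03 e and N2 with a charge of -0.04 e.

Now the heights, and a convention must be fixed before any of them is named: the level is B3LYP-D3/TZVP in the gas phase and the energies are given in electronic energy, unless something else is named; a barrier is counted from the reactant as the data set optimised it on its own. The energies are the RGD1 data set's own, at B3LYP-D3/TZVP; the set assigned the saddle point to this reaction with a trained classifier and reports no path followed from it at a DFT level; bond orders and charges are ours, at B3LYP-D3(BJ)/def2-SVP on the data set's geometries. The data set lists this step in the opposite direction: the side told here as the reactant is the one that it lists as the product, and the barrier told here is counted from the data set's own energies of the saddle point and of that side.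

How high is the climb? The calculation gives a barrier of 54.4 kcal/mol in electronic energy at B3LYP-D3/TZVP in the gas phase (above the reactant as the data set optimised it on its own). What separates the two sides? The calculation gives a reaction energy in electronic energy at B3LYP-D3/TZVP in the gas phase (between the molecules of the two sides, each as the data set optimised it on its own) that comes to -11.9 kcal/mol. What does the way back cost? The calculation gives a reverse barrier of 66.3 kcal/mol in electronic energy at B3LYP-D3/TZVP in the gas phase (above the product as the data set optimised it on its own).

What remains is to go through the items one at a time. On the breaking bond: the blind forecast of 1.80 Å for C5-N2 at the transition state is 0.20 Å longer than the calculated value. On the forming bond: the forecast of 2.02 Å for C5-C9 is 0.11 Å shorter than the calculated value and counts as a hit. On the position of the saddle point: the blind forecast that the transition state would be central does not hold: the saddle point is early. On the barrier: the blind forecast of 37.0 kcal/mol for the barrier in electronic energy at B3LYP-D3/TZVP in the gas phase (above the reactant as the data set optimised it on its own) lies 17.4 kcal/mol under the calculated value.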